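Let us start with what sits on the reacting atoms in `C[CH:4]=[N+:3]=[N-:8].CC/[CH:9]=[CH:7]/C>>CC[C@@H:9]1[C@@H:4](C)[N:3]=[N:8][C@H:7]1C`. C4 of the diazo compound carries a methyl group and one hydrogen. C9 of the alkene carries an ethyl group and C7 carries a methyl group, and each keeps one hydrogen. N3 bears the formal positive charge and N8 the formal negative one. Two bonds must form, C4-C9 and N8-C7, and that closes a ring of five atoms. In the drawn product C4-N3 drops to a single bond and C9-C7 drops to a single bond.

The step drawn here, read from left to right, is a 1,3-dipolar cycloaddition of a diazo compound to an alkene.

How high should the climb be? The forecaster reasoned that the methyl group on C4 would lift the highest occupied orbital of the dipole. The forecaster judged the orbital match poor because the alkene offered no withdrawing group. It reasoned that the methyl group on C4 would stand next to the ethyl group on C9 and add to the barrier. From these structures one would expect a climb above that of a terminal alkene. For the whole step the forecaster reasoned that two pi bonds were traded for two sigma bonds in a ring. It thought that alkyl groups on both partners would trim the energy release.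

Now we turn to energies, and we write up the setting, unless another is named: electronic energy, ωB97M-V/def2-TZVP//B3LYP-D3(BJ)/def2-SVP, the gas phase, with a barrier measured from the separated molecules. The calculation gives a barrier of 16.0 kcal/mol above the separated molecules, in electronic energy at ωB97M-V/def2-TZVP//B3LYP-D3(BJ)/def2-SVP in the gas phase. The blind forecast of 22.0 kcal/mol for the barrier in electronic energy above the separated molecules at ωB97M-V/def2-TZVP//B3LYP-D3(BJ)/def2-SVP in the gas phase turned out 6.0 kcal/mol too high.

We can also ask where the count begins. A second zero is the complex of the two partners, and from there we read a barrier of 19.3 kcal/mol above the complex of the two partners, in electronic energy at ωB97M-V/def2-TZVP//B3LYP-D3(BJ)/def2-SVP in the gas phase. Counted from the complex of the two partners the barrier in electronic energy at B3LYP-D3(BJ)/def2-SVP in the gas phase is 4.3 kcal/mol higher than counted from the separated molecules. The depth of the complex is no sharp number here: in a double-zeta basis close partners borrow each other's basis functions, and that lowers both the complex and the transition state by a few kcal/mol against the separated molecules.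

Next we keep the geometries and change the method. Side by side, the barrier in electronic energy above the separated molecules in the gas phase, always with the saddle point and the minima on both sides as optimised at B3LYP-D3(BJ)/def2-SVP, comes to 12.4 kcal/mol at B3LYP-D3(BJ)/def2-SVP, 11.1 kcal/mol at B3LYP-D3(BJ)/6-31G(d), 14.8 kcal/mol at B3LYP-D3(BJ)/def2-TZVP, 12.0 kcal/mol at PBE0-D3(BJ)/def2-SVP and 16.0 kcal/mol at ωB97M-V/def2-TZVP. Let us take the changes one at a time. Changing the basis set, set against B3LYP-D3(BJ)/def2-SVP, B3LYP-D3(BJ)/def2-TZVP//B3LYP-D3(BJ)/def2-SVP raises the barrier, counted from the separated molecules, by 2.4 kcal/mol; both barriers are in electronic energy in the gas phase. With a second basis set, set against B3LYP-D3(BJ)/def2-SVP, B3LYP-D3(BJ)/6-31G(d)//B3LYP-D3(BJ)/def2-SVP lowers the barrier, counted from the separated molecules, by 1.3 kcal/mol; both barriers are in electronic energy in the gas phase. Changing the functional, set against B3LYP-D3(BJ)/def2-SVP, PBE0-D3(BJ)/def2-SVP//B3LYP-D3(BJ)/def2-SVP moves the barrier, counted from the separated molecules, by 0.4 kcal/mol: the two values count as about the same; both barriers are in electronic energy in the gas phase.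

Last comes where the step leads. The step ends with a -42.0 kcal/mol reaction energy between the separate, relaxed molecules of the two sides, in electronic energy at ωB97M-V/def2-TZVP//B3LYP-D3(BJ)/def2-SVP in the gas phase. The blind forecast of -33.0 kcal/mol for the reaction energy in electronic energy between the separate, relaxed molecules of the two sides at ωB97M-V/def2-TZVP//B3LYP-D3(BJ)/def2-SVP in the gas phase turned out 9.0 kcal/mol too high. The path itself carries a -38.7 kcal/mol reaction energy between the minima at the two ends of the path, in electronic energy at ωB97M-V/def2-TZVP//B3LYP-D3(BJ)/def2-SVP in the gas phase. We also note a -31.2 kcal/mol reaction energy between the minima at the two ends of the path, in electronic energy at B3LYP-D3(BJ)/def2-SVP in the gas phase.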